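First look at the structures: `C/[CH:4]=[CH:5]/[CH:3]=[CH:2]/Cl.CC(C)OC[CH:8]=[O:1]>>CC(C)OC[C@H:8]1[C@H:4](C)[CH:5]=[CH:3][C@H:2](Cl)[O:1]1`, and the eye goes to the aldehyde. The forecaster thought that an aldehyde would be a poor match for a diene when set beside an activated alkene.

As drawn, from left to right, this step is a hetero-Diels-Alder reaction of a diene with a heterodienophile. Partner A is `C/[CH:4]=[CH:5]/[CH:3]=[CH:2]/Cl`, which bears C2, C3, C4 and C5, and partner B is `CC(C)OC[CH:8]=[O:1]`, which bears O1 and C8. Partner A carries a methyl group on C4 and a chlorine on C2, while C8 is the aldehyde carbon of partner B and O1 its oxygen. C4-C8 forms and C2-O1 forms, and these two new bonds close the product ring. That ring holds six atoms: C8, C4, C5, C3, C2 and O1. In the drawn product C5-C3 rises to a double bond, while C4-C5, C3-C2 and C8-O1 each drops to a single bond.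

The forecaster reasoned that the carbonyl oxygen would be reluctant to bond to a carbon of the diene until charge could be accommodated. It thought that the chlorine on C2 should help at that point because its lone pairs would stabilise positive character at C2. The methyl group on C4 was thought to make that end the more electron-rich one reaching for C8, which is probably mistaken, since a methyl group there tends to push π density towards the far end, C2. The forecaster expected C4-C8 to be substantially formed and C2-O1 to lag clearly behind it. It argued that no strong donor or acceptor would activate the carbonyl here. The forecaster inferred a value for the barrier from that. It judged that the transition state would be central overall.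

Now the calculation. The transition state is exo, the reacting atoms form a ring of six atoms, and it has a single imaginary frequency of 539i cm-1. Of the stretching of the two forming bonds in the imaginary mode, C4-C8 makes up 60%.

Take the new carbon-carbon bond. The finished product has C4-C8 measuring 1.53 Å at the product end of the path, and the optimised structure shows C4-C8 measuring 2.06 Å at the transition state. The forecast of 2.05 Å for C4-C8 is 0.01 Å shorter than the calculated value and counts as a hit.

On the oxygen side the product has C2-O1 measuring 1.37 Å at the product end of the path, and the saddle point shows C2-O1 measuring 2.00 Å at the transition state. The forecast of 2.45 Å for C2-O1 is 0.45 Å longer than the calculated value.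

How far have the bonds come? The charges are IAO charges and the bond orders are of Wiberg's kind, in the IAO basis, at B3LYP-D3(BJ)/def2-SVP. The two new bonds show a bond order of 0.47 for C4-C8 at the transition state and a bond order of 0.35 for C2-O1. The four-carbon chain shows a bond order of 1.45 for C5-C3, a bond order of 1.37 for C4-C5 and a bond order of 1.40 for C3-C2. The carbonyl bond stands at a bond order of 1.41 for C8-O1. C4-C8 stands at 48% of its change in bond order, and C2-O1 stands at 33% of its change in bond order. On average the two forming bonds stand at 40% of their change in bond order, with a synchronicity of 0.81 at the transition state. The blind forecast that the transition state would be central holds: this is a central transition state.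

Between the two molecules, partner A has given up 0.21 e of charge at the transition state, and partner B has taken up 0.21 e of charge at the transition state. On the frontier orbitals, the gap from the HOMO of partner B to the LUMO of partner A at B3LYP-D3(BJ)/def2-SVP, 5.8 eV, is larger than the gap from the HOMO of partner A to the LUMO of partner B at B3LYP-D3(BJ)/def2-SVP, 5.2 eV.

That leaves the energies. For these, unless the sentence names something else, read every energy as enthalpy at ωB97M-V/def2-TZVP on geometries from B3LYP-D3(BJ)/def2-SVP in the gas phase and every barrier as measured from the separated molecules. The step as drawn comes with a reaction energy that comes to -28.5 kcal/mol in enthalpy between the separate, relaxed molecules of the two sides at ωB97M-V/def2-TZVP//B3LYP-D3(BJ)/def2-SVP in the gas phase. Bending the two molecules into shape has its price: the electronic distortion energy of partner B at B3LYP-D3(BJ)/def2-SVP in the gas phase, 17.2 kcal/mol, is smaller than that of partner A, 27.2 kcal/mol. The 27.2 kcal/mol of electronic energy to distort partner A, the 17.2 kcal/mol of electronic energy to distort partner B and the electronic interaction energy of -23.5 kcal/mol between them add up to the barrier of 20.9 kcal/mol in electronic energy above the separated molecules at B3LYP-D3(BJ)/def2-SVP in the gas phase. In enthalpy the climb comes out as a 28.1 kcal/mol barrier in enthalpy above the separated molecules at ωB97M-V/def2-TZVP//B3LYP-D3(BJ)/def2-SVP in the gas phase. The blind forecast of 27.0 kcal/mol for the barrier in enthalpy above the separated molecules at ωB97M-V/def2-TZVP//B3LYP-D3(BJ)/def2-SVP in the gas phase lies 1.1 kcal/mol under the calculated value and counts as a hit.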